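Start with what you can read off the drawing, the groups on and next to the reacting atoms: `C[C:7]1=[CH:5][CH2:1][CH:11]=[C:4](c2cc(F)cc(F)c2)[CH2:10]1>>C[c:7]1[cH:5][cH:1][cH:11][c:4](-c2cc(F)cc(F)c2)[cH:10]1.[H][H]`. The step drawn here, read from left to right, is a loss of dihydrogen from a cyclohexa-1,4-diene to an arene. Where are the reacting carbons? You find them at C1 and C10, the two methylene carbons of a ring of six carbons, opposite each other, with H1 on C1 and H10 on C10. What flanks C10? On one side stands C7, which bears a methyl group; on the other stands C4, which bears a difluorophenyl group, its two fluorines each meta to the bond that joins it to C4. And what flanks C1? Its neighbours are C5 and C11, each carrying one hydrogen. The double bonds of the diene are C5-C7 and C4-C11, and each joins a carbon with a substituent to a carbon with a hydrogen. Which bonds change? H1-C1 and C10-H10 break, and the new bond H1-H10 forms. In the ring, C1-C5, C1-C11, C7-C10 and C10-C4, drawn single in the diene, gain double-bond character, while C5-C7 and C4-C11, drawn double there, become ring bonds of the arene. What comes out? You get dihydrogen and an arene, a benzene ring with the methyl group and the difluorophenyl group meta to each other. The level is B3LYP-D3(BJ)/def2-SVP throughout, and the kind of energy is electronic; no structure was relaxed in a solvent model: each such model acts on the gas-phase geometries as they are; the zero of every barrier is the reactant at its lowest located minimum. In a conductor-like polarizable continuum model of acetonitrile this step's barrier is 46.2 kcal/mol; in the SMD (solvation model based on density) continuum model of acetonitrile it is 46.5 kcal/mol, a shift of +0.3 kcal/mol with the change of model. Across the 117 steps counted in this class, the median of the shifts is +0.3 kcal/mol, and +0.2 kcal/mol to +0.3 kcal/mol is the span of eight in ten; this step belongs to those counted and lies at the upper edge of that span. As for a further step of this class, the barrier in the conductor-like model of acetonitrile plus 0.3 kcal/mol serves as the estimate of the one in the SMD model of acetonitrile, in most cases within 0.1 kcal/mol, the farthest that the span runs from its median; the margin tells how well the one model's barrier can stand in for the other's, nothing on either model's accuracy. Put to this step, the rule gives 46.2 kcal/mol plus 0.3 kcal/mol, or 46.5 kcal/mol: to the tenth the barrier computed in the SMD model of acetonitrile; with nothing added the gap would be 0.3 kcal/mol.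

How often such an estimate holds was counted on some computed cases of the class; for further cases it may hold less often.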